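A methyl group sits on each of two neighbouring nitrogens of the azimine `C/[N:6]=[N+:5](\C)[N-:2]c1c(F)c(F)c(F)c(F)c1F`: on N6, at one end of the three-nitrogen chain, and on the middle atom N5, which carries the formal positive charge. The other end, N2, carries the formal negative charge and bears a pentafluorophenyl ring, with fluorine on both ring carbons next to the carbon attached to N2. A double bond joins N6 to N5, and a single bond joins N5 to N2. The partner is chloroacetylene, `Cl[C:8]#[CH:9]`, a terminal alkyne whose triple bond C8-C9 has a chlorine atom on C8 and a hydrogen atom on C9. The two molecules join at the ends of these chains. N6-C8 forms between the methyl-bearing end nitrogen and the chlorine-bearing carbon, and in the same step N2-C9 forms between the aryl-bearing nitrogen and the hydrogen-bearing carbon. N6-N5 drops to a single bond, and C8-C9 becomes a double bond. The product `C[N:6]1[N:5](C)[N:2](c2c(F)c(F)c(F)c(F)c2F)[CH:9]=[C:8]1Cl` contains a new five-membered ring of three nitrogens and two carbons. Each nitrogen of that ring carries three single bonds and no formal charge.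

This reaction's class has a card (a summary in numbers, counted over reactions of one class), which rests on 46 reactions of our own computing; each is, as drawn, a 1,3-dipolar cycloaddition of an azimine to an alkyne; without exception they pair an azimine that bears methyl groups on its middle nitrogen and one end nitrogen and a group on the other, with a terminal alkyne; for each the path counted is the one that bonds the substituted carbon of the alkyne to the methyl-bearing end nitrogen of the dipole; their size: 15 to 19 non-hydrogen atoms in all. The setting: electronic energy, ωB97M-V/def2-TZVP//B3LYP-D3(BJ)/def2-SVP, the gas phase; a barrier is measured from the separated molecules. Eight of ten barriers of the card lie between 10.8 kcal/mol and 17.9 kcal/mol; the median is 13.3 kcal/mol. Tried on its own members, each left out in turn, the median of the others misses the calculated barrier by 2.4 kcal/mol on the mean; 48% of these estimates lie within two kcal/mol. Made without this reaction, the estimate is 13.3 kcal/mol. Computed, this reaction's barrier comes to 16.0 kcal/mol. Of the card's barriers eight in ten fill a range, and this one lies inside it. At 2.7 kcal/mol too low, the estimate's miss is about as large as the card's mean error of 2.4 kcal/mol. At the saddle point, for N6-C8 eight of ten of the card's reactions have 2.08 Å to 2.27 Å, the card estimates 2.14 Å, and the calculation gives 2.07 Å; for N2-C9 eight of ten of the card's reactions have 2.05 Å to 2.25 Å, the card estimates 2.16 Å, and the calculation gives 2.27 Å. In the calculation N2-C9 is the longer of the two forming bonds; the estimate has them equally long to within 0.03 Å.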